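The reaction `c1ccc([C:6]#[N+:4][CH2-:9])cc1.CC(C)[C:2]#[CH:5]>>CC(C)[C:2]1=[CH:5][CH2:9][N:4]=[C:6]1c1ccccc1` joins two reactants. In `[CH2-:9][N+:4]#[C:6]c1ccccc1` a phenyl group sits on C6, N4 stands between C6 and C9, and C9 is a methylene end. In `[CH:5]#[C:2]C(C)C` an isopropyl group sits on C2, and C5 carries hydrogen. Two bonds form: C6-C2 and C9-C5. The product `CC(C)[C:2]1=[CH:5][CH2:9][N:4]=[C:6]1c1ccccc1` holds a five-membered ring. In that ring C2 and C5 are joined by a double bond, and N4 and C6 by another. The second member, `c1ccc([C:6]#[N+:4][CH2-:9])cc1.c1ccc([C:2]#[CH:5])nc1>>c1ccc([C:6]2=[N:4][CH2:9][CH:5]=[C:2]2c2ccccn2)cc1`, starts from `[CH:5]#[C:2]c1ccccn1`, with a 2-pyridyl group in place of the isopropyl group. The one change thus stands on C2, an atom that gains a bond.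

The forecaster reasoned that the ylide would react through its own highest occupied orbital. The barrier should then depend on how low the empty orbital of the alkyne would lie and on how well developing charge at C2 and C5 could be stabilised. A 2-pyridyl group should lower that empty orbital and spread the charge by conjugation. An isopropyl group was thought to raise the orbital and to offer no conjugation. The forecaster concluded that the 2-pyridyl member would have the lower barrier, and that the two effects would open a clear gap between the members.

Unless the sentence names something else, read every energy as electronic energy at ωB97M-V/def2-TZVP on geometries from B3LYP-D3(BJ)/def2-SVP in the gas phase and every barrier as measured from the separated molecules. On the direction of the change, the blind forecast that the 2-pyridyl member would have the lower barrier holds: the barrier in electronic energy above the separated molecules at ωB97M-V/def2-TZVP//B3LYP-D3(BJ)/def2-SVP in the gas phase for the isopropyl member, 8.5 kcal/mol, is higher than that for the 2-pyridyl member, 6.6 kcal/mol. The blind forecast of 4.0 kcal/mol for the gap by which the 2-pyridyl member would lie below the other, both barriers taken in electronic energy above the separated molecules at ωB97M-V/def2-TZVP//B3LYP-D3(BJ)/def2-SVP in the gas phase, came out 2.1 kcal/mol too large. In the calculation, the barrier in electronic energy above the separated molecules at ωB97M-V/def2-TZVP//B3LYP-D3(BJ)/def2-SVP in the gas phase of the 2-pyridyl member lies 1.9 kcal/mol below that of the isopropyl member.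

The two transition states can now be read bond by bond. The charges are IAO charges and the bond orders are of Wiberg's kind, in the IAO basis, at B3LYP-D3(BJ)/def2-SVP. The transition state is early in both members. The varied group stands on C2. The bond to look at next is C6-C2. C6-C2 at the transition state of the 2-pyridyl member, 2.57 Å, is longer than that bond at the transition state of the isopropyl member, 2.50 Å. At the other end of the alkyne, C9-C5 at the transition state of the isopropyl member, 2.43 Å, is longer than that bond at the transition state of the 2-pyridyl member, 2.39 Å. Inside the isopropyl member, C6-C2 at the transition state of the isopropyl member, 2.50 Å, is longer than C9-C5, 2.43 Å; at the transition state of the isopropyl member, C9-C5 and C6-C2 are about equally far along. Inside the 2-pyridyl member, C9-C5 at the transition state of the 2-pyridyl member, 2.39 Å, is shorter than C6-C2, 2.57 Å.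

The reacting atoms carry charges as well. On the side of the methylene end, the charge on C6 at the transition state of the 2-pyridyl member, 0.12 e, is more positive than that at the transition state of the isopropyl member, 0.01 e, and the charge on C9 at the transition state of the isopropyl member, -0.22 e, is more positive than that at the transition state of the 2-pyridyl member, -0.27 e. On the alkyne side, the charge on C2 at the transition state of the isopropyl member, -0.05 e, and that at the transition state of the 2-pyridyl member, -0.06 e, are about the same, and the charge on C5 at the transition state of the isopropyl member, -0.27 e, is more negative than that at the transition state of the 2-pyridyl member, -0.22 e.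

At the end of the step, with the ring closed, the reaction energy in electronic energy between the separate, relaxed molecules of the two sides at ωB97M-V/def2-TZVP//B3LYP-D3(BJ)/def2-SVP in the gas phase for the isopropyl member, -94.0 kcal/mol, is higher than that for the 2-pyridyl member, -96.9 kcal/mol. Beside the barriers above stands a second comparison, in which the barrier in electronic energy above the separated molecules at B3LYP-D3(BJ)/def2-SVP in the gas phase for the 2-pyridyl member, 1.8 kcal/mol, is lower than that for the isopropyl member, 5.8 kcal/mol.

Does the C6-C2 distance at the transition state go along with the barrier in this pair?

In this pair the lower barrier in electronic energy above the separated molecules at ωB97M-V/def2-TZVP//B3LYP-D3(BJ)/def2-SVP in the gas phase goes with the longer C6-C2 distance at the transition state.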